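The bonds to be made in `Fc1ccccc1[C:7]#[N+:8][S-:5].C[C:1](C)=[CH2:6]>>C[C:1]1(C)[C:7](c2ccccc2F)=[N:8][S:5][CH2:6]1` are C7-C1 and S5-C6, and no bond is broken outright.

The step drawn here, read from left to right, is a 1,3-dipolar cycloaddition of a nitrile sulfide to an alkene.

On the left stands the nitrile sulfide, a chain running from C7 through N8 to S5. C7 is triple-bonded to N8 and carries a benzene ring with a fluorine atom on the ring carbon next to the point of attachment. N8 bears a formal positive charge and the terminal S5 a formal negative charge. The partner is a four-carbon alkene: C1 carries two methyl groups and is double-bonded to C6, a methylene end with two hydrogens. On the right stands one neutral molecule built on a five-membered ring, with C1, C7, N8, S5 and C6 as its members in that order. In this ring, the fluorophenyl group stands on C7, next to C1 with its two methyl groups. C1-C6 drops to a single bond. C7-N8, drawn triple on the left, is drawn double in the product. The formal charges on N8 and S5 are gone.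

Reaction energies are differences between the separate, relaxed molecules of the two sides; both levels are run on one set of geometries, from B3LYP-D3(BJ)/def2-SVP; the comparison is of electronic energies in the gas phase.

At B3LYP-D3(BJ)/def2-SVP this step's reaction energy is -39.9 kcal/mol; at ωB97M-V/def2-TZVP it is -48.3 kcal/mol: the reaction energy shifts by -8.4 kcal/mol.

Among the 792 steps counted for this class, shifts run from -9.4 kcal/mol to -6.3 kcal/mol in eight cases of ten, with a median of -7.6 kcal/mol; this step is among those counted and lies inside that span.

For a further step in this class, take 7.6 kcal/mol off its reaction energy at B3LYP-D3(BJ)/def2-SVP to estimate the one at ωB97M-V/def2-TZVP, with a margin of 1.8 kcal/mol, as far as that span reaches from the median; it is the shift's spread that the margin measures: how near either level comes to the true value is another matter.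

On this step: -39.9 kcal/mol less 7.6 kcal/mol gives -47.5 kcal/mol; the calculation at ωB97M-V/def2-TZVP has -48.3 kcal/mol, a gap of 0.8 kcal/mol, inside the margin.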